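A forecaster working blind had the structures in front of it, the bonds that change, the level, the medium and the question asked, and it had no number from the calculation. The step in question is `CO/[C:3](=[CH:8]\COC[CH:4]=[CH2:5])[CH:1]=[CH2:6]>>CO[C:3]1=[CH:1][CH2:6][CH2:5][C@H:4]2COC[C@@H:8]21`. As drawn, from left to right, this step is an intramolecular Diels-Alder reaction.

The structures can be read as follows. C3 carries a methoxy group and is joined to C1 and, by a double bond, to C8. C1 is doubly bonded to the terminal carbon C6, so the four carbons C6, C1, C3 and C8 make up a conjugated chain. C8 holds a tether of methylene, oxygen and methylene that runs to C4, and C4 is doubly bonded to the terminal carbon C5. Two bonds must form: C8-C4 joins the tethered carbons and C6-C5 joins the free ends. C3-C1 rises to a double bond, while C8-C3, C1-C6 and C4-C5 each drop to a single bond. The product, `COC1=CCC[C@H]2COC[C@H]12`, holds a six-membered carbon ring fused to a five-membered ring that contains the oxygen. The transition state on this path is trans.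

From these structures the forecaster reasoned that the methoxy group on C3 would donate electron density through its double bond. It reasoned that the alkene had no acceptor to polarize it, and that the electronic bias would be modest. The forecaster expected the tether to pull C8 and C4 together, which should make C8-C4 the shorter of the two forming bonds. C6-C5, between the two untethered ends, was expected to be the longer one. The forecaster argued that the intramolecular advantage would not spare an unactivated alkene a barrier. A trans fusion on a three-atom tether was expected to add to that barrier. The transition state was expected to lie near the middle of the path, neither clearly early nor clearly late.

The calculation locates a saddle point with a single imaginary frequency of 453i cm-1, and along the path the bonds change in one stage. The opening question there concerns the two forming bonds. The optimised structure has C8-C4 measuring 2.20 Å at the transition state. The forecast of 2.14 Å for C8-C4 was 0.06 Å too short, which counts as a hit. The bond between the free ends appears as C6-C5 measuring 2.35 Å. The forecast of 2.32 Å for C6-C5 was 0.03 Å too short, which counts as a hit. Of the stretching of the two forming bonds in the imaginary mode, C8-C4 makes up 44%, and of the stretching of the two forming bonds in the imaginary mode, C6-C5 makes up 56%.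

The next question needs a measure of bonding: bond orders are Wiberg bond orders in the IAO basis and charges are IAO charges, at B3LYP-D3(BJ)/def2-SVP. The bond order of C8-C4 at the transition state, 0.34, and that of C6-C5, 0.33, are about the same. Around them the carbons of the conjugated chain show C3-C1 with a bond order of 1.29 at the transition state, C8-C3 with a bond order of 1.41 and C1-C6 with a bond order of 1.56. The alkene bond stands at C4-C5 with a bond order of 1.54. C8-C4 has made 34% of its change in bond order, and C6-C5 has made 32% of its change in bond order. The two forming bonds have made 33% of their change in bond order on average. On the place of the saddle point along the path, the blind forecast that the transition state would be central does not hold: the transition state is early. The product structure has C8-C4 measuring 1.53 Å at the product end of the path and C6-C5 measuring 1.54 Å.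

The energies come last. Unless something else is named, barriers are counted from the minimum at the reactant end of the path and given in electronic energy with zero-point energy, in the gas phase, at PBE0-D3(BJ)/def2-TZVP//B3LYP-D3(BJ)/def2-SVP. The step as a whole comes with a reaction energy that comes to -44.1 kcal/mol between the minima at the two ends of the path, in electronic energy with zero-point energy at PBE0-D3(BJ)/def2-TZVP//B3LYP-D3(BJ)/def2-SVP in the gas phase. A continuum around the molecule enters next. The barrier, counted from the reactant at its lowest located minimum, moves by 0.3 kcal/mol on the way from the gas phase into the SMD (solvation model based on density) continuum model of toluene, at B3LYP-D3(BJ)/def2-SVP, in electronic energy: the two values count as about the same. The barrier, counted from the reactant at its lowest located minimum, moves by 0.3 kcal/mol on the way from the gas phase into the SMD (solvation model based on density) continuum model of acetonitrile, at B3LYP-D3(BJ)/def2-SVP, in electronic energy: the two values count as about the same. Level after level on the same structures (the saddle point and the minima on both sides, from B3LYP-D3(BJ)/def2-SVP), the barrier in electronic energy with zero-point energy above the minimum at the reactant end of the path in the gas phase reads 19.0 kcal/mol at B3LYP-D3(BJ)/def2-SVP, 20.6 kcal/mol at B3LYP-D3(BJ)/def2-TZVP, 22.9 kcal/mol at M06-2X/6-311+G(d,p), 24.4 kcal/mol at ωB97X-D/def2-TZVP and 16.9 kcal/mol at PBE0-D3(BJ)/def2-TZVP. On the height of the climb, the blind forecast of 27.5 kcal/mol for the barrier in electronic energy with zero-point energy above the minimum at the reactant end of the path at PBE0-D3(BJ)/def2-TZVP//B3LYP-D3(BJ)/def2-SVP in the gas phase was 10.6 kcal/mol too high.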